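`[H]/N=[CH:1]/[O:3][C:4](=C)[N:6](C)O`

Take the ring of four atoms at the transition state of this reaction, C1, O3, C4 and N6: `[H]/N=[CH:1]/[O:3][C:4](=C)[N:6](C)O>>[H]/N=[CH:1]/[N:6](C)O.C=[C:4]=[O:3]`. The class of this step gathers steps that start from one molecule, drawn from two public data sets and recomputed at one level, in each of which, as here, a carbon-nitrogen bond forms, a carbon-nitrogen bond breaks, a carbon-oxygen bond breaks and a carbon-oxygen single bond becomes a double bond. Of a structure only the changing bonds, and which of them have an atom in common, decide on membership; 10 non-hydrogen atoms is the largest member's size. What do you have at the start? You have one open-chain molecule with O3 as the bridge between two carbons. On one side stands C1, which bears a hydrogen and a double bond to an imine nitrogen carrying its own hydrogen. On the other side stands C4, which has a double bond to a terminal methylene carbon and a single bond to N6. And what does N6 carry? It bears a methyl group and a hydroxyl group. Now read the changes off the labels, and you will find four of them. C1-O3 breaks and N6-C4 breaks. N6-C1 forms, and C4-O3 rises to a double bond. What do you have at the end? You have two molecules. One holds the new N6-C1 bond, and C1 now bears N6 where it bore O3. The other is ketene, with C4 carrying double bonds to the methylene carbon and to O3. Measured from the minimum at the reactant end of the path, the two barriers share one level, B3LYP-D3(BJ)/def2-SVP in the gas phase, which also gave geometries and harmonic frequencies; in this class one molecule passes through the saddle point. Zero-point energy is what a molecule's vibrations keep at absolute zero; a barrier takes in its change from starting point to saddle point. For this step the calculation gives 37.6 kcal/mol in electronic energy and 36.2 kcal/mol with zero-point energy: its correction is -1.4 kcal/mol. Among 123 steps of this class the correction runs from -2.9 kcal/mol to -1.2 kcal/mol in four cases of five, with -1.9 kcal/mol as its median; the step told here lies inside that range. For a further step of the class: its electronic barrier less 1.9 kcal/mol, margin 1.0 kcal/mol: enough in at least four of five counted steps. Applied here the rule yields 35.7 kcal/mol, the calculation 36.2 kcal/mol; that leaves 0.5 kcal/mol, which is inside the margin.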